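`CC(C)(C)/[CH:7]=[CH:3]\[CH2:8][N:6]=[N+:9]=[N-:2]>>CC(C)(C)[C@H:7]([CH:3]=[CH2:8])[N:2]=[N+:9]=[N-:6]`

`COc1ccc(/[CH:7]=[CH:3]\[CH2:8][N:6]=[N+:9]=[N-:2])cc1>>COc1ccc([C@@H:7]([CH:3]=[CH2:8])[N:2]=[N+:9]=[N-:6])cc1`

As drawn, from left to right, either reaction is a [3,3]-sigmatropic shift of an allylic azide (Winstein rearrangement).

The single change between the two structures is the group on C7: the tert-butyl member carries a tert-butyl group there, and the 4-methoxyphenyl member carries a benzene ring, bound through one ring carbon, with a methoxy group on the ring carbon opposite. The rest of the skeleton is shared. Each reactant contains the three-carbon chain C7, C3 and C8, with a cis double bond between C7 and C3 and a methylene group at C8. C8 carries the azide group through N6, and the azide runs on through its central atom N9 to its end atom N2. In both reactions the new bond N2-C7 forms and the bond N6-C8 breaks. C8-C3 rises to a double bond, and C3-C7 drops to a single bond. The changed group therefore stands directly on a reacting atom, one that gains a bond. Each product has a vinyl group made of C3 and C8. This vinyl group is attached to C7, which also bears a hydrogen, the changed group and the azide bound through N2, and N6 is now the azide's end atom. C7 is a stereocentre as drawn.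

A barrier means, for both members, the height above the reactant at its lowest located minimum; the geometries come from the gas phase for both media; the numbers compared are electronic energies at B3LYP-D3(BJ)/def2-SVP; two barriers that lie 1.0 kcal/mol or less apart count as too close to call. The tert-butyl member's barrier stands at 24.3 kcal/mol and the 4-methoxyphenyl member's at 26.0 kcal/mol in the gas phase; the gap is 1.7 kcal/mol, and the lower barrier is the tert-butyl member's. In a conductor-like polarizable continuum model of acetonitrile one finds a barrier of 22.8 kcal/mol for the tert-butyl member and of 23.9 kcal/mol for the 4-methoxyphenyl member, a gap of 1.1 kcal/mol with the tert-butyl member as the lower. Between the gas phase and the conductor-like model of acetonitrile the two barriers move by -1.5 kcal/mol (the tert-butyl member) and -2.1 kcal/mol (the 4-methoxyphenyl member); the 4-methoxyphenyl member's barrier less the tert-butyl member's makes a gap of +1.7 kcal/mol before the change and of +1.1 kcal/mol after, a move of 0.6 kcal/mol. Across 106 counted pairs of 82 reactions in this class, barriers move by 1.6 kcal/mol in the median, gaps by 1.3 kcal/mol, each taken without its sign; in eight of ten pairs the gap moves by 1.9 kcal/mol at most; of the 92 pairs whose gap is called in the gas phase, the order in the conductor-like model of acetonitrile is the same in 88, the reverse in none and too close to call in 4; this pair is among those counted. As for a further pair of this class, the gap in the gas phase stands for the gap in the conductor-like model of acetonitrile, give or take 1.9 kcal/mol in eight cases of ten; a barrier by itself moves by 1.6 kcal/mol in the median, more than a gap (1.3 kcal/mol) but less than twice as far; these numbers leave aside how near the continuum model comes to the truth. Worked on this pair: a move of 0.6 kcal/mol, within the allowance of 1.9 kcal/mol; the tert-butyl member has the lower barrier in the gas phase and in the conductor-like model of acetonitrile alike: the order holds.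

How often such an estimate holds was counted on some computed cases of the class; for further cases it may hold less often.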